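`C[C@H]1Cc2noc(Cc3ccc(C#N)cc3)c2[C:6](=[O:8])C1.[FeH2:5]<-1<-2(<-[NH:4](CC[P:7]2(C)C)CC[P]1(C)C)<-[C-]#[O+]`

Our organic partner is a ketone. C6 is bonded to O8 in a cyclohexanone ring that carries a methyl group and is fused to an isoxazole. C6 is bonded to an isoxazole carbon on one side and to a ring methylene on the other, and a benzyl group with a nitrile on its benzene ring sits on the isoxazole carbon bonded to the ring oxygen. The ketone is drawn apart from the metal, beside an iron hydride pincer complex.

Here is the step, ketone plus iron hydride pincer complex: `C[C@H]1Cc2noc(Cc3ccc(C#N)cc3)c2[C:6](=[O:8])C1.[FeH2:5]<-1<-2(<-[NH:4](CC[P:7]2(C)C)CC[P]1(C)C)<-[C-]#[O+]>>C[C@H]1Cc2noc(Cc3ccc(C#N)cc3)c2[C@H:6]([O-:8])C1.[FeH+:5]<-1<-2(<-[C-]#[O+])<-[P](CC[NH:4]1CC[P:7]2(C)C)(C)C`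

The two molecules lie together as one complex at the start. Energies and coordinates were computed with OrbMol v2 (a neural network potential). In the drawing an arrow marks a bond for which the ligand gives both electrons. In the starting complex Fe5 bears carbon monoxide and an amine pincer with two dimethylphosphino arms. Each ethane bridge from N4 forms a five-membered chelate ring with Fe5 and a phosphorus, P7 being the labelled one. H5a and H5b sit on Fe5, and H4 sits on N4.

Which bonds change along the way? What happens here is a hydride transfer from iron to a carbonyl carbon, which gives an ion pair. As drawn, C6-H5a forms while Fe5-H5a breaks. The end drawing gives C6 a defined stereocentre, puts a negative charge on O8 and a positive charge on Fe5, and leaves H5b on Fe5.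

What can we say about bond lengths at the outset and the finish? Bond lengths at the start and the end are left out, as too few were checked.

We turn to the travelling hydrogen. C6-H5a stands at 1.60 Å at the top, and Fe5-H5a is 1.63 Å at the top. O8-C6 reads 1.26 Å at the top. Now we look along the edge of the pincer. O8···H4 is 1.85 Å at the top, and N4-H4 is 1.03 Å at the top. We then read around the iron. At the top Fe5-N4 reads 2.06 Å, and Fe5-P7 measures 2.20 Å at the top. At the top Fe5-H5b is 1.55 Å.

Does H5a part from Fe5 entirely at the finish? At the end H5a still bridges to Fe5, though no bond is drawn. And what does H4 do? H4 stays on N4, and at the end it holds O8 in an ion pair, and its own move was not followed.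

Now the energies. OrbMol v2 was fitted to ωB97M-V/def2-TZVPD, and a small network trained at this level on like steps corrected its electronic energies. Which spin state do we assign? The complex was taken as a singlet throughout. Gas-phase electronic energy is meant, measured from the starting minimum. We climb a barrier that comes to 8.0 kcal/mol. Just one starting conformer and arrangement of the partners was followed. The end lies 4.8 kcal/mol above the start, and we read a barrier of 3.2 kcal/mol for the way back. The electronic energies contain no zero-point energy, and a hydrogen moves in this step.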